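Start with what is drawn, and look at the groups that sit on or next to the reacting atoms: `O=[C:7]=[CH:4]Cl.CC(C(C)C)=[C:9]=[O:1]>>C/C(C(C)C)=[C:9]1/[C@H:4](Cl)[C:7](=O)[O:1]1`. As drawn, from left to right, this step is a [2+2] cycloaddition of two ketenes to a 4-alkylidene beta-lactone (the diketene type). What do you find on the left? In `O=[C:7]=[CH:4]Cl` you have a ketene whose central carbon is C7 and whose end carbon is C4, and a chlorine and a hydrogen sit on C4. In `CC(C(C)C)=[C:9]=[O:1]` the central carbon of the ketene is C9 and its oxygen is O1, and the carbon next to C9 carries a methyl group and an isopropyl group. And on the right? You have one molecule, `C/C(=[C:9]1\[O:1][C:7](=O)[C@H:4]1Cl)C(C)C`, with a four-membered ring made of C9, C4, C7 and O1. Which bonds are new? C4-C9 forms, joining the chlorine-bearing end of one ketene to the central carbon of the other. C7-O1 forms, joining the central carbon of the chlorine-bearing ketene to the oxygen of the other. And what is gone? C4-C7 drops to a single bond, and C9-O1 drops to a single bond. What does the drawing add at the reacting atoms? C4 is now a stereocentre, drawn with one configuration, and the double bond that leaves the ring at C9 is drawn with one geometry. In this class two molecules become one; the level is B3LYP-D3(BJ)/def2-SVP in the gas phase, for geometries and harmonic frequencies too; for both reaction energies the reactant side's energy is taken off the product side's: a difference between the separate, relaxed molecules of the two sides. In electronic energy the reaction energy is -37.4 kcal/mol, with zero-point energy -33.4 kcal/mol: this step's correction comes to +4.0 kcal/mol. Every vibration keeps some energy even at absolute zero, its zero-point energy; one molecule made from two has more vibrations than the two had together. Over 22,029 computed steps of every class in which two molecules become one (up to 28 non-hydrogen atoms), the middle one of the corrections is +4.5 kcal/mol; four in five stay between +3.4 kcal/mol and +5.6 kcal/mol; without a class to go by, the estimate is the electronic reaction energy plus 4.5 kcal/mol, give or take 1.1 kcal/mol. That count is mostly of cycloadditions, though, and a whole class of any kind can lie outside its margin. Narrowed to this class (134 counted steps) the median correction is +4.1 kcal/mol and four in five fall between +3.8 kcal/mol and +4.7 kcal/mol; this step lies inside that range. The class's rule gives a further step's reaction energy with zero-point energy as its electronic reaction energy plus 4.1 kcal/mol, give or take 0.6 kcal/mol (how far that range reaches from its median); the margins told here describe the correction's spread, not the reaction energy's accuracy. The coarser rule, worked on this step, gives -32.9 kcal/mol where the calculation has -33.4 kcal/mol: 0.5 kcal/mol apart, inside the coarser rule's margin of 1.1 kcal/mol. The class's rule yields -37.4 kcal/mol plus 4.1 kcal/mol, that is -33.3 kcal/mol, and leaves 0.1 kcal/mol to the computed -33.4 kcal/mol: inside the class's margin of 0.6 kcal/mol; the nearer estimate is the class's.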